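`O=[S:7]1(=O)[CH2:5][CH:8]=[CH:6][C@H:1]1c1ccc(Br)cc1>>O=[S:7]=O.Brc1ccc(/[CH:1]=[CH:6]/[CH:8]=[CH2:5])cc1`

`O=[S:7]1(=O)[CH2:5][CH:8]=[CH:6][C@@H:1]1C1CC1>>O=[S:7]=O.C1CC1/[CH:1]=[CH:6]/[CH:8]=[CH2:5]`

The two reactions shown share their class: either one, taken from left to right as drawn, is a cheletropic loss of sulfur dioxide from a 3-sulfolene to a diene.

The single change between the two structures is the group on C1: a 4-bromophenyl group in the 4-bromophenyl member, a cyclopropyl group in the cyclopropyl member. On the left-hand side of each reaction stands one molecule, a five-membered ring of S7, C5, C8, C6 and C1. S7 carries two oxygens and is bonded to the methylene carbon C5 and to C1, and C8 and C6 share the ring's double bond. On the right-hand side stand two molecules: sulfur dioxide, which holds S7 and its two oxygens, and an open-chain diene of four carbons, joined C5 to C8 to C6 to C1. For both members, C5-S7 breaks and C1-S7 breaks, and the ring is gone. C5-C8 rises to a double bond, C6-C1 rises to a double bond, and C8-C6 drops to a single bond. The changed group sits directly on C1, an atom whose bonds change, on both sides: on the left on a ring carbon bonded to S7, on the right on the end carbon of the diene, doubly bonded to C6.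

For both members the reaction energy is taken between the separate, relaxed molecules of the two sides, right-hand side less left-hand side; lower means more negative or less positive, and a lower member is named only where the two differ by more than 1.0 kcal/mol; the same structures, those optimised at B3LYP-D3(BJ)/def2-SVP, are used at both levels; the reaction energies compared are electronic ones, for the gas phase.

At B3LYP-D3(BJ)/def2-SVP the reaction energy of the 4-bromophenyl member is 3.4 kcal/mol and that of the cyclopropyl member 6.4 kcal/mol; the two differ by 3.0 kcal/mol, with the 4-bromophenyl member the lower.

At B3LYP-D3(BJ)/def2-TZVP, 7.4 kcal/mol is computed as the reaction energy of the 4-bromophenyl member, 10.1 kcal/mol as that of the cyclopropyl member: the 4-bromophenyl member is lower in reaction energy by 2.7 kcal/mol.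

The difference, the cyclopropyl member's reaction energy less the 4-bromophenyl member's, is what a formal exchange would cost or give: the cyclopropyl member's reaction forwards together with the 4-bromophenyl member's backwards.

The 4-bromophenyl member's reaction energy shifts by +4.0 kcal/mol between B3LYP-D3(BJ)/def2-SVP and B3LYP-D3(BJ)/def2-TZVP; the cyclopropyl member's shifts by +3.7 kcal/mol: the difference goes from +3.0 kcal/mol to +2.7 kcal/mol, a change of 0.3 kcal/mol.

Within the class (397 counted pairs from 293 reactions), one reaction energy shifts by 4.3 kcal/mol and a pair's difference by 0.5 kcal/mol (median sizes); in eight pairs out of ten the difference changes by 1.1 kcal/mol at most; for the 300 pairs that can be ranked at B3LYP-D3(BJ)/def2-SVP, the ranking at B3LYP-D3(BJ)/def2-TZVP is the same in 274, reversed in none and too close to call in 26; that count includes this pair.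

Looking ahead to the next pair of this class, estimate the difference at B3LYP-D3(BJ)/def2-TZVP by the one at B3LYP-D3(BJ)/def2-SVP; eight times out of ten the two lie within 1.1 kcal/mol; in 274 of the 300 ranked pairs the lower member stays the same; for a single reaction energy the median shift is 4.3 kcal/mol, two times the difference's 0.5 kcal/mol or more; whether either level is right in itself, these counts do not say.

Held against that rule, this pair's difference changes by 0.3 kcal/mol, within the rule's 1.1 kcal/mol; the 4-bromophenyl member stays the lower member, at B3LYP-D3(BJ)/def2-SVP and at B3LYP-D3(BJ)/def2-TZVP.

How often such an estimate holds was counted on some computed cases of the class; for further cases it may hold less often.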